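`C/[CH:9]=[C:2](\O)[N:6](C)[C:4](N)=O`

A synthetic chemist looks for the bonds to make and break, here C4-C9 and N6-C4, in `C/[CH:9]=[C:2](\O)[N:6](C)[C:4](N)=O>>C[CH:9]([C:4](N)=O)/[C:2](O)=[N:6]/C`. The steps of one class all share one pattern of changing bonds between the same elements; in this step a carbon-carbon bond forms, a carbon-nitrogen bond breaks, a carbon-nitrogen single bond becomes a double bond and a carbon-carbon double bond becomes a single bond; the members are steps that start from one molecule, taken from two public data sets and computed anew. In the steps of one class the same bonds change and the same ones share an atom; the members have at most 10 non-hydrogen atoms.

Take the reactant from the left. C9 bears a methyl group and one hydrogen, and it is joined by a double bond to C2. C2 carries a hydroxyl group and N6, which gives an enol whose enol carbon also holds a nitrogen. N6 is a tertiary nitrogen, bonded to C2, to a methyl group and to C4. C4 is a carbonyl carbon with an amino group on it, and with N6 it forms a urea unit. The step takes C4 off nitrogen and puts it on carbon. N6-C4 breaks and C4-C9 forms. C2-C9 drops to a single bond, and N6-C2 rises to a double bond. At the saddle point C2, C4, N6 and C9 form a ring of four atoms. In the product, C9 is a saturated carbon that now bears a primary amide group through C4, and C2 keeps its hydroxyl group beside the new double bond to N6, an imine nitrogen.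

The two barriers told here count from the minimum at the reactant end of the path; in this class one molecule passes through the saddle point; all at B3LYP-D3(BJ)/def2-SVP in the gas phase, the geometries and harmonic frequencies too. A barrier with zero-point energy is the electronic barrier plus the change in the energy that vibrations retain at absolute zero. For this step the calculation gives 53.1 kcal/mol in electronic energy and 51.3 kcal/mol with zero-point energy: its correction is -1.8 kcal/mol. In the 194 steps counted for this class the median correction is -2.3 kcal/mol, four in five from -3.1 kcal/mol to -1.6 kcal/mol; this step's correction lies inside that range. On a further step of the class take 2.3 kcal/mol off the electronic barrier and keep a margin of 0.8 kcal/mol: that held in at least four of five counted steps. Tried on this step: 53.1 kcal/mol with 2.3 kcal/mol taken off comes to 50.8 kcal/mol; the calculation gives 51.3 kcal/mol: 0.5 kcal/mol off, inside the margin.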